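On the left of `c1ccc(-c2cc[n:1]cc2)cc1.[CH2:2]1[O:5][O:3]1>>c1ccc(-c2cc[n+:1]([O-:5])cc2)cc1.[CH2:2]=[O:3]`, N1 is the ring nitrogen of a pyridine, `c1ccc(-c2cc[n:1]cc2)cc1`. Its two ring neighbours are carbons bearing one hydrogen each, N1 itself bears no hydrogen and no formal charge, and a phenyl group stands on the ring carbon across from N1.

The step drawn here, read from left to right, is an oxidation of a pyridine at nitrogen to its N-oxide by a dioxirane.

What does the other molecule bring? `[CH2:2]1[O:5][O:3]1` is a ring of three atoms, one carbon and two oxygens. Within it, C2 carries two hydrogens and is singly bonded to both O3 and O5, and a single bond joins O3 to O5. O5 is the oxygen that ends up on N1.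

Which bonds are new and which are gone? N1-O5 is the new bond on the product side. O5-O3 breaks, and O5-C2 breaks as well, which opens the ring of the oxidant: O5 leaves both of its partners and passes to N1.

What stands on the product side? The pyridine ends as `c1ccc(-c2cc[n+:1]([O-:5])cc2)cc1`, where O5 has N1 as its one bonded partner. N1 there carries a formal positive charge and O5 a formal negative charge, on neighbouring atoms of a molecule that is neutral overall. What remains of the ring is formaldehyde, `[CH2:2]=[O:3]`: O3-C2 rises to a double bond, and O3 is left bonded to C2 alone.

One set of geometries, optimised at B3LYP-D3(BJ)/def2-SVP, serves both levels; the energies are electronic, in the gas phase; reaction energies are differences between the separate, relaxed molecules of the two sides.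

From B3LYP/def2-SVP to B3LYP-D3(BJ)/def2-SVP this step's reaction energy goes from -34.1 kcal/mol to -34.8 kcal/mol: a shift of -0.7 kcal/mol.

In this class, with 36 steps counted, the shift has its median at -0.7 kcal/mol; -1.3 kcal/mol to -0.3 kcal/mol holds eight of ten; not among those counted, this step lies inside that span.

For a further step in this class, its reaction energy at B3LYP/def2-SVP less 0.7 kcal/mol stands for the one at B3LYP-D3(BJ)/def2-SVP; 0.6 kcal/mol is the margin, that span's farthest reach from its median; such a margin covers the move from one level to the other and says nothing of the error left at the second; in this class the margin exceeds half of the median shift (0.6 kcal/mol against 0.7 kcal/mol): eight of ten counted steps shift the same way, by anything from -1.3 kcal/mol to -0.3 kcal/mol, so the rule gives the direction rather than the size.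

On this step -34.1 kcal/mol less 0.7 kcal/mol gives -34.8 kcal/mol, which is the value computed at B3LYP-D3(BJ)/def2-SVP to the tenth; the rule aside, 0.7 kcal/mol separates the value at B3LYP/def2-SVP from the value at B3LYP-D3(BJ)/def2-SVP. On the same geometries the more reliable ωB97M-V/def2-TZVP gives this step a reaction energy of -27.2 kcal/mol.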